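`C[CH:7]=[N+:9]=[N-:1].CC(C)N(C)[C:6]#[N:2]`

Both reactions start from the same partner, `CC(C)N(C)[C:6]#[N:2]`, and both use its cyano group, with C6 triple-bonded to N2. The other molecule in each brings a chain of three atoms, C7, N9 and N1, with carbon at one end and nitrogen at the other. Drawn for the methyl member, the reaction is `C[CH:7]=[N+:9]=[N-:1].CC(C)N(C)[C:6]#[N:2]>>CC(C)N(C)[C:6]1=[N:2][N:1]=[N:9][C@@H:7]1C`. The hydrogen member starts from `[CH2:7]=[N+:9]=[N-:1]` instead and ends in `CC(C)N(C)[C:6]1=[N:2][N:1]=[N:9][CH2:7]1`. In each, C7-C6 forms and N1-N2 forms, and the chain and the cyano group close up into a ring of five atoms: C6, N2, N1, N9 and C7.

One thing differs. C7 carries a methyl group in one reaction and a hydrogen in the other, and C7 is itself an atom that takes on a new bond. The change sits directly on a reacting atom. As a synthetic chemist, I want to know four things. What does the swap do to the barrier? Does it alter how far each new bond has come at the transition state? What charge does C7 carry there? And where does each reaction end up?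

For the energies, barriers are counted from the separated molecules; unless something else is named they are given in electronic energy, in the gas phase, at ωB97M-V/def2-TZVP//B3LYP-D3(BJ)/def2-SVP. On the barrier itself, from the hydrogen member to the methyl member the barrier in electronic energy above the separated molecules at ωB97M-V/def2-TZVP//B3LYP-D3(BJ)/def2-SVP in the gas phase goes down by 2.4 kcal/mol, from 22.1 kcal/mol to 19.7 kcal/mol.

Now the two transition states. To compare them I need bond orders and charges: the charges are IAO charges and the bond orders are of Wiberg's kind, in the IAO basis, at B3LYP-D3(BJ)/def2-SVP. On the position along the path, the transition state is early in both members. The methyl group stands on C7. The bond to ask about next is C7-C6, and then N1-N2. Within the methyl member, C7-C6 is further along than N1-N2 at the transition state of the methyl member. How do the two members compare on those bonds and on the other reacting atoms? The two members are about the same in the share of its change in bond order that C7-C6 has made, the share of its change in bond order that N1-N2 has made, the charge on N1, the charge on C6 and the charge on N2, all at the transition state.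

That leaves the atom carrying the swapped group. The charge on C7 at the transition state of the hydrogen member, -0.31 e, is more negative than that at the transition state of the methyl member, -0.14 e.

Then comes the finished ring. Once it has closed, the reaction energy in electronic energy between the separate, relaxed molecules of the two sides at ωB97M-V/def2-TZVP//B3LYP-D3(BJ)/def2-SVP in the gas phase for the methyl member, -27.3 kcal/mol, is lower than that for the hydrogen member, -25.1 kcal/mol.

Last, a second look at the two barriers: the barrier in electronic energy above the separated molecules at B3LYP-D3(BJ)/def2-SVP in the gas phase for the hydrogen member, 18.7 kcal/mol, is higher than that for the methyl member, 16.7 kcal/mol.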